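The question is what barrier and what reaction energy the step `O=[C:9]=[CH:3]Br.C[Si](C)(C)CC[CH:8]=[O:2]>>C[Si](C)(C)CC[C@H:8]1[C@@H:3](Br)[C:9](=O)[O:2]1` has at each of three levels of theory, and how far the two single-point barriers lie from the barrier at the level of the geometry.

Two bonds have to be made, C3-C8 and C9-O2. Nothing breaks outright, but C3-C9 drops to a single bond and C8-O2 drops to a single bond. C3 carries the bromine and C9 keeps its carbonyl oxygen. C8 is the aldehyde carbon at the end of the chain that bears the trimethylsilyl group, and O2 is its oxygen. So C3, C9, O2 and C8 close a four-membered ring in the product, with the bromine on C3 and the silyl chain on C8. The step drawn here, read from left to right, is a [2+2] cycloaddition of a ketene with a carbonyl compound to a beta-lactone.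

The saddle point and the minima on both sides were optimised at B3LYP-D3(BJ)/def2-SVP, and each other level named below is a single point on those geometries. Three questions are open. How high is the barrier at the level of the geometry? What do the two other levels give for the same saddle point? How far and in which direction does each of them stand from the first value?

Energies are given in electronic energy at B3LYP-D3(BJ)/def2-SVP in the gas phase, unless something else is named, and a barrier is counted from the separated molecules. For the optimised saddle point, the calculation gives a barrier of 13.3 kcal/mol in electronic energy above the separated molecules at B3LYP-D3(BJ)/def2-SVP in the gas phase. The first single point on that structure yields a barrier of 18.7 kcal/mol in electronic energy above the separated molecules at M06-2X/def2-TZVP//B3LYP-D3(BJ)/def2-SVP in the gas phase. The second single point yields a barrier of 17.1 kcal/mol in electronic energy above the separated molecules at ωB97M-V/def2-TZVP//B3LYP-D3(BJ)/def2-SVP in the gas phase.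

Now the two sides of the step, taken as relaxed molecules. The optimised minima have a -37.2 kcal/mol reaction energy in electronic energy between the separate, relaxed molecules of the two sides at B3LYP-D3(BJ)/def2-SVP in the gas phase. The first single point on those minima yields a -36.7 kcal/mol reaction energy in electronic energy between the separate, relaxed molecules of the two sides at M06-2X/def2-TZVP//B3LYP-D3(BJ)/def2-SVP in the gas phase. The second yields a -38.3 kcal/mol reaction energy in electronic energy between the separate, relaxed molecules of the two sides at ωB97M-V/def2-TZVP//B3LYP-D3(BJ)/def2-SVP in the gas phase.

There remains the distance between each single-point barrier and the barrier at the level of the geometry, taken in the same order. For the first single point, set against B3LYP-D3(BJ)/def2-SVP, M06-2X/def2-TZVP//B3LYP-D3(BJ)/def2-SVP raises the barrier, counted from the separated molecules, by 5.4 kcal/mol, both in electronic energy in the gas phase. For the second, set against B3LYP-D3(BJ)/def2-SVP, ωB97M-V/def2-TZVP//B3LYP-D3(BJ)/def2-SVP raises the barrier, counted from the separated molecules, by 3.8 kcal/mol, both in electronic energy in the gas phase.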